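`C[C:9](=[O:1])/[C:8](N)=[C:3](\C)O`

C3-O1 has to be made, while C8-C3, C8-C9 and C9-O1 each have to change their order, in the reaction `C[C:9](=[O:1])/[C:8](N)=[C:3](\C)O>>C[C:9]1=[C:8](N)[C@:3](C)(O)[O:1]1`.

In this step, as in every member of its class, a carbon-oxygen bond forms, a carbon-carbon single bond becomes a double bond, a carbon-carbon double bond becomes a single bond and a carbon-oxygen double bond becomes a single bond; the members are steps that start from one molecule, all from a public data set and recomputed here. In the steps of one class the same bonds change and the same ones share an atom; the members have at most 9 non-hydrogen atoms.

What is the reactant? It is an open chain of five carbon atoms with a methyl group at each end. C9 carries one of these methyl groups and holds O1 by a double bond, as a ketone. C8 is the middle atom of the chain, bonded to C9 by a single bond and to C3 by a double bond, and it bears an amino group. C3 carries the other methyl group and a hydroxyl group, as an enol carbon. The reactant has no ring.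

What happens among the reacting atoms? The ketone oxygen O1 bonds to C3, so C3-O1 forms. C8-C3 drops to a single bond. C8-C9 rises to a double bond. C9-O1 drops to a single bond. At the saddle point, O1, C9, C8 and C3 form a ring of four atoms.

What is new in the product? It holds a ring of four atoms, with one oxygen and three carbons. C3 is now a stereocentre, drawn as one mirror form, and bears methyl, hydroxyl and the ring oxygen O1. O1 is now an ether oxygen between C3 and C9.

Barriers from the minimum at the reactant end of the path, in electronic energy, in the gas phase, on geometries optimised at B3LYP-D3(BJ)/def2-SVP. Between B3LYP-D3(BJ)/def2-SVP and ωB97M-V/def2-TZVP this step's barrier moves by -2.4 kcal/mol: from 44.0 kcal/mol to 41.6 kcal/mol. In its class, 123 steps computed alike, the same change comes to -2.1 kcal/mol in the median and to between -4.3 kcal/mol and -0.6 kcal/mol in eight of ten: this step lies inside that span. A median move of -2.1 kcal/mol is less than the scatter around it: the allowance counts for more than the median; take the barrier at B3LYP-D3(BJ)/def2-SVP of a next step computed alike and add the median of its class; the barrier at ωB97M-V/def2-TZVP should lie within 2.2 kcal/mol of that: eight of ten or more of the counted steps lay inside. 2.4 kcal/mol is this step's miss with nothing added, 0.3 kcal/mol its miss with the median added (44.0 kcal/mol gives 41.9 kcal/mol, against 41.6 kcal/mol at ωB97M-V/def2-TZVP); the second is within the allowance. This step belongs to the 123 steps counted.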